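`FC(F)(F)[C:7]1=[C:4](C(F)(F)F)[C@:6]2(c3ccco3)O[C@H:8]1[CH:5]=[CH:2]2`

The single change between the two structures sits on C6: `FC(F)(F)[C:7]1=[C:4](C(F)(F)F)[C@@:6]2(c3ccco3)[CH:2]=[CH:5][C@@H:8]1O2` carries a 2-furyl group there, and `FC(F)(F)[C:7]1=[C:4](C(F)(F)F)[C@H:6]2[CH:2]=[CH:5][C@@H:8]1O2` carries hydrogen. The rest of the skeleton is the same in both members: an oxygen atom bridges C6 and C8, C4 and C7 each bear a trifluoromethyl group, and C2 and C5 are joined by a double bond. Drawn with its labels, the 2-furyl member reacts as `FC(F)(F)[C:7]1=[C:4](C(F)(F)F)[C@:6]2(c3ccco3)O[C@H:8]1[CH:5]=[CH:2]2>>FC(F)(F)[C:7]#[C:4]C(F)(F)F.c1coc(-[c:6]2o[cH:8][cH:5][cH:2]2)c1`. C6-C4 and C8-C7 break, the alkyne `FC(F)(F)[C:7]#[C:4]C(F)(F)F` leaves, and the oxygen bridge stays with C6, C2, C5 and C8 as a furan ring; the hydrogen member gives `[cH:5]1[cH:2][cH:6]o[cH:8]1` in the same way. The varied group stands directly on a reacting atom: C6 is one end of the breaking C6-C4 bond. C8, the carbon at the end of the other breaking bond, lies across the oxygen bridge and carries hydrogen in both members.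

Three questions are open. How high is the barrier with each group on C6? How long are C6-C4 and C8-C7 at each transition state? How evenly do the two bonds change?

For the energies, energies are given in electronic energy at ωB97M-V/def2-TZVP//B3LYP-D3(BJ)/def2-SVP in the gas phase, unless something else is named, and a barrier is counted from the reactant at its lowest located minimum. In the calculation, going from the hydrogen member to the 2-furyl member lowers the barrier in electronic energy above the reactant at its lowest located minimum at ωB97M-V/def2-TZVP//B3LYP-D3(BJ)/def2-SVP in the gas phase by 2.4 kcal/mol, from 37.9 kcal/mol to 35.5 kcal/mol.

The bond to look at next is C6-C4, which ends on the carbon bearing the varied group. In the computed geometries, C6-C4 at the transition state of the 2-furyl member, 2.39 Å, is longer than that bond at the transition state of the hydrogen member, 2.16 Å. The other breaking bond ends on C8, across the oxygen bridge from the varied group. How does C8-C7 compare between the two members? In the same structures, C8-C7 at the transition state of the 2-furyl member, 1.99 Å, is shorter than that bond at the transition state of the hydrogen member, 2.17 Å. Read within each member, C6-C4 at the transition state of the hydrogen member, 2.16 Å, and C8-C7, 2.17 Å, are about the same, while C6-C4 at the transition state of the 2-furyl member, 2.39 Å, is longer than C8-C7, 1.99 Å.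

How far has each bond come in its change? Here bond orders are Wiberg bond orders in the IAO basis, at B3LYP-D3(BJ)/def2-SVP. At the transition state of the hydrogen member, C8-C7 and C6-C4 are about equally far along, while at the transition state of the 2-furyl member, C6-C4 is further along than C8-C7. The average over the two bonds gives a second view, and the mean share of their change in bond order that the two breaking bonds have made at the transition state of the hydrogen member, 62%, and that at the transition state of the 2-furyl member, 63%, are about the same. The evenness of the two changes has its own measure, and the synchronicity at the transition state of the 2-furyl member, 0.84, is smaller than that at the transition state of the hydrogen member, 1.00. As for the position on the path, the transition state is late in both members. The end of the step is the remaining point of comparison, and here the reaction energy in electronic energy between the separate, relaxed molecules of the two sides at ωB97M-V/def2-TZVP//B3LYP-D3(BJ)/def2-SVP in the gas phase for the hydrogen member, 25.8 kcal/mol, is higher than that for the 2-furyl member, 22.9 kcal/mol.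

Does the barrier go along with the C6-C4 distance at the transition state?

In this pair the lower barrier in electronic energy above the reactant at its lowest located minimum at ωB97M-V/def2-TZVP//B3LYP-D3(BJ)/def2-SVP in the gas phase goes with the longer C6-C4 distance at the transition state.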